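Start with what sits on the reacting atoms in `Clc1ccc([C:5]#[N+:7][S-:2])cc1.CC(=O)[C:3]#[CH:9]>>CC(=O)[c:3]1[s:2][n:7][c:5](-c2ccc(Cl)cc2)[cH:9]1`. The left-hand partner, `[S-:2][N+:7]#[C:5]c1ccc(Cl)cc1`, is a nitrile sulfide. Its chain runs C5, N7, S2. C5 carries a benzene ring with a chlorine para to the point of attachment, and a triple bond joins C5 to N7. As drawn, N7 has the formal positive charge and S2 the formal negative charge. S2 carries no substituent, and N7 has none beyond its two chain neighbours. The other partner, `[CH:9]#[C:3]C(C)=O`, is an alkyne with two different ends. C3 carries an acetyl group, with the carbonyl carbon bonded directly to it. C9 carries a single hydrogen. The aryl ring on C5 and the carbonyl carbon on C3 are the groups directly attached to the atoms that change.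

The step drawn here, read from left to right, is a 1,3-dipolar cycloaddition of a nitrile sulfide to an alkyne.

The bookkeeping is plain from the drawing. The product is `CC(=O)[c:3]1[cH:9][c:5](-c2ccc(Cl)cc2)[n:7][s:2]1`, and its five-membered ring contains S2, N7, C5, C9 and C3. Two new bonds close that ring: C5-C9 forms between the aryl-bearing carbon and the hydrogen-bearing alkyne carbon, and S2-C3 forms between the sulfur and the acetyl-bearing alkyne carbon. No bond breaks as drawn. The triple bonds C5-N7 and C9-C3 both end up as bonds of that ring. Each end of the chain finds one end of the alkyne, and the drawn product tells which pairing this is. In the product, the acetyl group sits on C3 beside S2, the aryl ring sits on C5 beside N7, and C9 keeps its hydrogen between them. All five ring atoms come from the two partners, and every substituent stays on the atom that carried it at the start.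

A bond's progress is the share made of its change in Wiberg bond order from end to end of the path; the energies, electronic, in the gas phase, at B3LYP-D3(BJ)/def2-SVP, count from the complex of the two partners. 13.9 kcal/mol is the barrier, -74.1 kcal/mol the reaction energy. The saddle point in numbers: C5-C9 2.24 Å (bond order 0.25) and S2-C3 2.86 Å (bond order 0.17). At the saddle point the two forming bonds have come 17% of their way on the mean; its class, 205 steps computed alike, has a median of 18%, with eight of ten from 16% to 20%: this step lies at the lower edge of that span, within a point of its end. Halved at the median of their reaction energies, -75.4 kcal/mol, these steps show a median of 17% at the saddle points of the more downhill half and of 19% in the other half: in this class the bonds have come less far at the saddle points of the more downhill steps; this step is of the less downhill half. Three classes computed alike, in the order of their median reaction energies, each with that median and with the median of how far the bonds have come at its saddle points: this step's own class, 205 steps: -75.4 kcal/mol, 18%; 32 steps of the kind a cycloreversion of a primary ozonide to a carbonyl oxide and a carbonyl compound: -10.1 kcal/mol, 54%; 46 steps of the kind a 1,3-shift of a silyl group from nitrogen to oxygen: +9.2 kcal/mol, 51%. Within 2 points of the median of this step's class: there lie eight of ten or more of its steps, and so much a next step of the class has to allow for; less far the more downhill that next step is. On the same geometries the more reliable ωB97M-V/def2-TZVP gives this step a reaction energy of -82.1 kcal/mol. At ωB97M-V/def2-TZVP the median reaction energy for this step's class would be about -83 kcal/mol in place of -75.4 kcal/mol.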